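Start with what sits on the reacting atoms in the step as drawn: `[CH:8]#[N+:2][NH-:1].C[C:3]#[C:9]C#N>>C[c:3]1[cH:8][n:2][nH:1][c:9]1C#N`. In the nitrile imine, `[CH:8]#[N+:2][NH-:1]`, C8 carries one hydrogen and a triple bond to N2. N2 bears the positive formal charge, and N1, joined to N2 by a single bond, carries one hydrogen and the negative formal charge. In the alkyne, `C[C:3]#[C:9]C#N`, C3 bears a methyl group and C9 bears a cyano group, with the triple bond C3-C9 between them.

The step drawn here, read from left to right, is a 1,3-dipolar cycloaddition of a nitrile imine to an alkyne.

What has to happen? Two bonds form, and they join the two ends of the nitrile imine to the two ends of the alkyne. Which end meets which? C8, the carbon with the hydrogen, bonds to C3, the carbon with the methyl group, and that gives the new bond C8-C3. N1 bonds to C9, the carbon with the cyano group, and that gives the new bond N1-C9.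

And the two triple bonds you began with? C8-N2 and C3-C9 are triple on the left of the arrow; on the right neither is triple, and both stand in the new ring. At the saddle point, the reacting atoms C3, C8, N2, N1 and C9 form a ring of five atoms.

Does the cyano group react? Its own triple bond stands unchanged on both sides as drawn, and the group stays on C9.

What is new in the product, `C[c:3]1[cH:8][n:2][nH:1][c:9]1C#N`? It has a five-membered ring, closed by the two new bonds. C3 keeps its methyl group, C8 and N1 keep their hydrogens, and the formal charges on N2 and N1 are gone.

Electronic energies in the gas phase, barriers from the separated molecules; both levels on geometries from B3LYP-D3(BJ)/def2-SVP. At B3LYP/def2-SVP this step's barrier is 11.1 kcal/mol, at B3LYP-D3(BJ)/def2-SVP 5.9 kcal/mol: a move by -5.2 kcal/mol. For that change the class's median is -5.8 kcal/mol over 103 steps computed alike; eight of ten lie between -7.5 kcal/mol and -4.8 kcal/mol; this step lies inside that span. In eight of ten or more of these steps the class's median, added to the barrier at B3LYP/def2-SVP, gave the barrier at B3LYP-D3(BJ)/def2-SVP to within 1.7 kcal/mol: on a next step of the class computed alike allow for that much. For this step too the sum came within the allowance: 5.3 kcal/mol, 0.6 kcal/mol from its barrier at B3LYP-D3(BJ)/def2-SVP.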